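Start with what you can read off the drawing. One molecule is `Fc1ccc([C:4]#[N+:8][CH2-:7])cc1`: C4 carries the fluorophenyl ring and is triply bonded to N8, which bears the formal positive charge, and N8 is joined to C7, a methylene end with the formal negative charge. The other is `C[C:5]#[C:2]CC#N`: its triple bond joins C5, which carries a methyl group, to C2, which carries a cyanomethyl group. And where is the cyano group? One methylene away from C2, off the triple bond.

What can these two do? C4 and C7 each take one end of the triple bond. You have two ways to pair the ends. On path 1, `Fc1ccc([C:4]#[N+:8][CH2-:7])cc1.C[C:5]#[C:2]CC#N>>C[C:5]1=[C:2](CC#N)[CH2:7][N:8]=[C:4]1c1ccc(F)cc1`, C4-C5 and C7-C2 form. On path 2, `Fc1ccc([C:4]#[N+:8][CH2-:7])cc1.C[C:5]#[C:2]CC#N>>C[C:5]1=[C:2](CC#N)[C:4](c2ccc(F)cc2)=[N:8][CH2:7]1`, C4-C2 and C7-C5 form. Each product is a five-membered ring with one nitrogen. Now read the two rings atom by atom. In the ring of path 1, the methyl-bearing C5 stands next to the aryl-bearing C4, and the cyanomethyl-bearing C2 stands next to the methylene C7. In the ring of path 2, the neighbours are swapped: C2 stands next to C4, and C5 next to C7. In both rings N8 stays between C4 and C7, the C4-N8 triple bond has dropped to a double bond, and C5 and C2 end up joined by a double bond.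

Which pairing would you pick from the structures alone? The forecaster reasoned that the cyano group would exert only a weak inductive pull and that this pull would mildly favour bonding of C7 to C5 on path 2. The forecaster judged that path 2 would put the fluorophenyl ring right beside the cyanomethyl branch. The forecaster reasoned that path 1 would bring the aryl end to the methyl end and the slim C7 to C2. The forecaster expected that this relief would outweigh the inductive pull and that path 1 would have the lower barrier.

Now the energies: unless the sentence names something else, read every energy as electronic energy at ωB97M-V/def2-TZVP on geometries from B3LYP-D3(BJ)/def2-SVP in the gas phase and every barrier as measured from the separated molecules. On the two barriers, the blind forecast that path 1 would have the lower barrier does not hold: the barrier in electronic energy above the separated molecules at ωB97M-V/def2-TZVP//B3LYP-D3(BJ)/def2-SVP in the gas phase on path 2, 8.7 kcal/mol, and that on path 1, 9.6 kcal/mol, are about the same.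

How long are the forming bonds at each saddle point? On path 1, C7-C2 at the transition state of path 1, 2.45 Å, is shorter than C4-C5, 2.51 Å. On path 2, C4-C2 at the transition state of path 2, 2.46 Å, and C7-C5, 2.45 Å, are about the same.

Now for progress along the path: bond orders are Wiberg bond orders in the IAO basis, at B3LYP-D3(BJ)/def2-SVP. The transition state is early in both paths. Take each path in turn. At the transition state of path 1, C7-C2 and C4-C5 are about equally far along. Likewise, at the transition state of path 2, C7-C5 and C4-C2 are about equally far along. Set the two saddle points against each other and you find that the two paths are about the same in the mean share of their change in bond order that the two forming bonds have made and the synchronicity, all at the transition state.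

What is the gap between the two barriers? The barrier in electronic energy above the separated molecules at ωB97M-V/def2-TZVP//B3LYP-D3(BJ)/def2-SVP in the gas phase of path 1 and that of path 2 lie 0.9 kcal/mol apart, which counts as about the same. Path 2 and path 1 lie too close to name a winner.

And where do the two paths end? Each one closes its own ring, and the reaction energy in electronic energy between the separate, relaxed molecules of the two sides at ωB97M-V/def2-TZVP//B3LYP-D3(BJ)/def2-SVP in the gas phase on path 1, -94.2 kcal/mol, is higher than that on path 2, -95.6 kcal/mol. One more comparison of the same two saddle points remains: the barrier in electronic energy above the separated molecules at B3LYP-D3(BJ)/def2-SVP in the gas phase on path 1, 6.6 kcal/mol, is higher than that on path 2, 5.4 kcal/mol.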